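`C[C:3]1=[CH:8][C@H:2](c2ncco2)[O:9]1>>C[C:3](/[CH:8]=[CH:2]\c1ncco1)=[O:9]`

`C[C:3]1=[CH:8][C@@H:2](F)[O:9]1>>C[C:3](/[CH:8]=[CH:2]\F)=[O:9]`

The pair shown is made of two reactions of a single class: from left to right as drawn, a four-electron ring opening of a 2H-oxete each time.

Both reactions, that of the oxazol-2-yl member and that of the fluoro member, share one skeleton of four ring atoms, O9, C2, C8 and C3, with a methyl group on C3. On each left-hand side stands this ring, closed by the single bond O9-C2 and holding a double bond C3-C8. On each right-hand side stands one open-chain molecule, a methyl ketone whose carbonyl carbon is C3. In both members the same bonds change. O9-C2 breaks, and the ring is gone with it. O9-C3 rises to a double bond, the carbonyl group of the right-hand side. C8-C2 rises to a double bond. C3-C8 drops to a single bond. The one group changed is the substituent on C2. In the oxazol-2-yl member it is an oxazol-2-yl ring, bonded to C2 through the ring carbon lying between oxygen and nitrogen; in the fluoro member it is a fluorine atom. On the left-hand side this group sits directly on a reacting atom, C2, one end of the bond that breaks. On the right-hand side it stands on the same atom, now one end of the double bond C8-C2.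

A difference of 1.0 kcal/mol or less is too close to call; above that, the lower reaction energy is the more negative or less positive one; gas phase and electronic energy are common to the four reaction energies; the same structures, those optimised at B3LYP-D3(BJ)/def2-SVP, are used at both levels; a reaction energy is, for both members, the difference between the reactant and the product, each at its lowest located minimum, left-hand side subtracted from right-hand side. For the reaction energy at M06-2X/def2-TZVP the calculation returns -22.5 kcal/mol for the oxazol-2-yl member and -19.3 kcal/mol for the fluoro member: the oxazol-2-yl member is lower in reaction energy by 3.2 kcal/mol. The reaction energies at ωB97M-V/def2-TZVP are -21.9 kcal/mol (the oxazol-2-yl member) and -19.4 kcal/mol (the fluoro member); the difference comes to 2.5 kcal/mol, and the lower value belongs to the oxazol-2-yl member. The difference, the fluoro member's reaction energy less the oxazol-2-yl member's, is what a formal exchange would cost or give: the fluoro member's reaction forwards together with the oxazol-2-yl member's backwards. From M06-2X/def2-TZVP to ωB97M-V/def2-TZVP, +0.6 kcal/mol is the shift of the oxazol-2-yl member's reaction energy and -0.1 kcal/mol that of the fluoro member's; the difference between the two changes by 0.7 kcal/mol, from +3.2 kcal/mol to +2.5 kcal/mol. For 368 pairs from 264 reactions of the class, this change of level shifts a reaction energy by 0.3 kcal/mol and the difference within a pair by 0.4 kcal/mol, median sizes; in eight pairs out of ten the difference changes by at most 0.8 kcal/mol; a lower member can be named at M06-2X/def2-TZVP in 296 pairs: at ωB97M-V/def2-TZVP the same member is lower in 280, the other in none, and the call is too close in 16; that count includes this pair. If the pair is a new one of this class, the difference at M06-2X/def2-TZVP serves as the estimate at ωB97M-V/def2-TZVP, to within 0.8 kcal/mol eight times out of ten; the ranking is kept in 280 of 296 ranked pairs; single reaction energies are shifted no more than differences in this class: 0.3 kcal/mol against 0.4 kcal/mol in the median; the 0.8 kcal/mol reflects how the differences scatter, not how accurate either level is. For this pair the rule is off by 0.7 kcal/mol, a miss within the 0.8 kcal/mol that covers eight pairs in ten; the ranking is the same both times: the oxazol-2-yl member lies lower at M06-2X/def2-TZVP and at ωB97M-V/def2-TZVP.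

How often such an estimate holds was counted on some computed cases of the class; for further cases it may hold less often.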